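`C[C:5]#[N+:2][N-:7]/[C:9](C)=[N:8]/c1ccc(F)cc1`

Notes to self, reading the drawing: C5 carries a methyl group, C9 carries a second methyl group, and N8 carries a para-fluorophenyl ring: `C[C:5]#[N+:2][N-:7]/[C:9](C)=[N:8]/c1ccc(F)cc1>>C[c:5]1[n:2][n:7][c:9](C)[n:8]1-c1ccc(F)cc1`.

As drawn, from left to right, this step is a ring closure of an N-imidoyl nitrile imine to a 4H-1,2,4-triazole.

The reactant is an open chain of five heavy atoms between its substituents, running C5, N2, N7, C9, N8. C5 is triply bonded to N2. N2 carries a formal plus charge, and its neighbour N7 carries a formal minus charge. N7 has a single bond to C9, and C9 has a double bond to N8.

The product is a five-membered ring with no formal charges on it. Its ring holds three nitrogens and two carbons.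

One new bond appears on the product side: C5-N8 forms, joining the two ends of the chain. No bond is gone outright. Writing the ring with localized double bonds, C5-N2 goes from a triple to a double bond, N7-C9 rises to a double bond, and C9-N8 drops to a single bond. In that drawing N8 ends up with three single bonds, to C5, to C9 and to the aryl ring.

The comparison is of electronic energies in the gas phase; reaction energies are differences between the reactant and the product, each at its lowest located minimum; the geometries come from B3LYP-D3(BJ)/def2-SVP and stay the same at both levels.

From M06-2X/def2-TZVP to ωB97M-V/def2-TZVP this step's reaction energy goes from -54.6 kcal/mol to -58.9 kcal/mol: the reaction energy shifts by -4.3 kcal/mol.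

Over 33 counted steps of this class, the same change of level shifts the reaction energy by -3.8 kcal/mol in the median, by -4.3 kcal/mol to -3.4 kcal/mol in eight of ten; among those counted, this step lies at the lower end of that span.

Given a further step of the class, its reaction energy at M06-2X/def2-TZVP less 3.8 kcal/mol stands for the one at ωB97M-V/def2-TZVP; the margin is 0.5 kcal/mol, as far as that span reaches from the median; that margin is on the change of level alone.

For this step the rule yields -54.6 kcal/mol less 3.8 kcal/mol, that is -58.4 kcal/mol, against -58.9 kcal/mol at ωB97M-V/def2-TZVP, a gap of 0.5 kcal/mol, inside the margin.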